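`c1cc2c([n:4](sc2cc1)[C@H:1]1[CH2:7][CH2:5][CH2:8][CH2:2][C@H:6]1[n:3]1c(=O)c2c(s1)cccc2)=O`

The rings of this molecule are a central cyclohexane and two benzisothiazolone groups, each a benzene ring fused to a ring holding sulfur, nitrogen and a carbonyl carbon. Each group is joined to the cyclohexane through its ring nitrogen, N4 to C1 and N3 to C6, and C1-C6 is a ring bond: `c1cc2c([n:4](sc2cc1)[C@H:1]1[CH2:7][CH2:5][CH2:8][CH2:2][C@H:6]1[n:3]1c(=O)c2c(s1)cccc2)=O`

What happens here is a cyclohexane ring leaving its chair. The moving atoms are the ring carbons C1-C7-C5-C8-C2-C6, and both fused groups ride along on C1 and C6. The source of both geometries and energies is OrbMol v2, which is a neural network potential. The chair is the one in which N4 on C1 is axial and N3 on C6 is equatorial. A chair lies at the start and a twist-boat at the end. A chair with an axial group need not be the lower of the ring's two chairs. The step ends before the inverted chair, which was not calculated.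

The forecaster read the neighbouring nitrogens, one axial and one equatorial, as a cis pair and took the bare cyclohexane ring as the baseline to adjust. In the starting chair, it reasoned, the axial group on C1 met the axial hydrogens on C2 and C5 and sat gauche to the equatorial group on C6, while the two heterocycles probably lay stacked or edge-on, with some attractive contact between their carbonyl and sulfur regions, leaving the start strained yet partly stabilised. Leaving the chair was expected to swing the group on C1 outward and relieve its contacts across the ring, which should ease both the crest and the end point relative to the bare ring. The torsion about C1-C6 had to pass through eclipsing or flatten, however, pushing the two groups together, so the barrier was thought to fall only modestly. A suitable twist could keep the groups near a gauche relation while the heterocycles rotated to accommodate it. The forecaster therefore settled on a barrier slightly below that of the parent ring and a twist-boat a moderate step above the start.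

The computed path leaves the chair, passes the top and settles in the twist-boat. The potential aims to copy ωB97M-V in def2-TZVPD. The total pucker of the ring goes from 0.55 Å in the chair to 0.58 Å at the top and to 0.80 Å in the twist-boat. Energies are gas-phase electronic energy, counted from the starting minimum, except where stated. The ring crosses a 10.5 kcal/mol barrier in electronic energy. The path was traced from one initial conformer. On the barrier in electronic energy the forecaster said 9.8 kcal/mol, which is 0.7 kcal/mol too low. The profile gives 5.8 kcal/mol in electronic energy for the reverse step. The second minimum sits 4.7 kcal/mol above the first in electronic energy. On the end minus the start in electronic energy the forecaster offered 4.3 kcal/mol, which is 0.4 kcal/mol too low. The thermal correction yields 10.7 kcal/mol as the free energy of activation at 298 K (Grimme's treatment of low modes). In free energy at 298 K the end lies at 4.8 kcal/mol against the start.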